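Put yourself in the seat of someone who sees only the two drawn molecules, `C[CH:1]=[O:6]` and `O[CH2:3][OH:9]`, and the product `C[CH:1]([OH:9])[O:6][CH2:3]O`. The forecaster pictured a hydroxyl group moving from one carbon to another while an ether link is built in its place. You can read the bookkeeping off the drawings yourself. O9 leaves the methylene carbon, so C3-O9 breaks. O9 attaches to the aldehyde carbon, so O9-C1 forms. The carbonyl oxygen attaches to the methylene carbon, so C3-O6 forms. Before we go on, let us fix names: partner A is `C[CH:1]=[O:6]`, which bears C1 and O6, and partner B is `O[CH2:3][OH:9]`, which bears C3 and O9. The reacting atoms C1, O6, C3 and O9 close a ring of four atoms at the transition state.

What did the forecaster make of that ring? The forecaster reasoned that a small ring of this kind should cost a good deal of energy in the absence of any catalyst. It reasoned that the oxygen would have to approach the carbon at an awkward angle, and that the carbonyl double bond would have to open inside the ring. Against that, the forecaster thought that the hydroxyl group remaining on the methylene carbon could feed lone-pair density into that carbon as it becomes cation-like. That help was expected to soften the climb. The forecaster concluded that the barrier should be high without being extreme.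

And the geometry? The forecaster assumed that the cation-like carbon would keep both of its partial bonds to oxygen long. It expected the departing and the arriving oxygen to stand at equal distance from the methylene carbon. From that balance of making and breaking, the forecaster inferred that the transition state should be central.

Now to the optimised saddle point, starting with the bond that has to go. At the outset you have C3-O9 measuring 1.39 Å at the reactant end of the path, and at the top of the path the structure shows C3-O9 measuring 2.12 Å at the transition state. On this breaking bond, the forecast of 1.95 Å for C3-O9 is 0.17 Å shorter than the calculated value. What about the oxygen arriving at the same carbon? The computed geometry has C3-O6 measuring 2.34 Å. The forecast of 1.95 Å for C3-O6 is 0.39 Å shorter than the calculated value. Set side by side, C3-O6 at the transition state, 2.34 Å, is longer than C3-O9, 2.12 Å. The third bond of the exchange appears as O9-C1 measuring 1.55 Å at the transition state.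

Lengths tell you where the atoms are; how far has each bond come? One word on terms: by bond order is meant the Wiberg bond order in the IAO basis, by charge the IAO charge, at B3LYP-D3(BJ)/def2-SVP. In those terms, O9-C1 has made 75% of its change in bond order at the transition state, and C3-O9 has made 68% of its change in bond order. For the ether link, C3-O6 has made 27% of its change in bond order. As for the sequence at the methylene carbon, along the path C3-O9 changes before C3-O6. For the exchange as a whole, the three forming and breaking bonds have made 56% of their change in bond order on average at the transition state. Regarding the place of the saddle point along the path, the blind forecast that the transition state would be central holds: the transition state is central.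

Which motion carries the system over the top? The saddle point has a single imaginary frequency of 528i cm-1, and within that mode C3-O9 makes up 67% of the stretching of the three forming and breaking bonds in the imaginary mode.

Only the energy is left. You need the convention here: what follows is electronic energy at M06-2X/def2-TZVP on geometries from B3LYP-D3(BJ)/def2-SVP in the gas phase wherever nothing else is named, with each barrier counted from the complex of the two partners. How is the cost shared between the two molecules? The decomposition says that the 22.6 kcal/mol of electronic energy to distort partner A, the 57.0 kcal/mol of electronic energy to distort partner B and the electronic interaction energy of -22.1 kcal/mol between them add up to the barrier of 57.5 kcal/mol in electronic energy above the separated molecules at B3LYP-D3(BJ)/def2-SVP in the gas phase. From end to end the path has a reaction energy of -10.6 kcal/mol in electronic energy between the minima at the two ends of the path at M06-2X/def2-TZVP//B3LYP-D3(BJ)/def2-SVP in the gas phase. How high is the climb itself? The calculation finds a barrier in electronic energy above the complex of the two partners at M06-2X/def2-TZVP//B3LYP-D3(BJ)/def2-SVP in the gas phase that comes to 71.1 kcal/mol. For the height, the blind forecast of 38.0 kcal/mol for the barrier in electronic energy above the complex of the two partners at M06-2X/def2-TZVP//B3LYP-D3(BJ)/def2-SVP in the gas phase lies 33.1 kcal/mol under the calculated value.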